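`N#C[C:7]1(C#N)[CH2:4][N:9]1c1ccncc1`

Two cyano groups sit on C7 of `N#C[C:7]1(C#N)[CH2:4][N:9]1c1ccncc1`, the methylene C4 is bonded to it, and N9 carries a pyridine ring. N9 is bonded to both carbons, and the ring is closed.

The step as drawn is `N#C[C:7]1(C#N)[CH2:4][N:9]1c1ccncc1>>N#C[C-:7](C#N)[N+:9](c1ccncc1)=[CH2:4]`. The step drawn here, read from left to right, is a ring opening of an aziridine to an azomethine ylide.

Which bonds change? C7-C4 breaks. N9-C4 rises to a double bond. The product has a formal positive charge on N9 and a formal negative charge on C7, the carbon with the two cyano groups. Two questions stay open: how far has the ring bond C7-C4 opened at the transition state, and does N9-C4 already show double-bond character there?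

By bond order is meant the Wiberg bond order in the IAO basis, by charge the IAO charge, at B3LYP-D3(BJ)/def2-SVP. In the optimised structures the calculation has a C7-C4 distance of 1.52 Å at the reactant end of the path and a C7-C4 distance of 2.03 Å at the transition state. That geometry carries a C7-C4 bond order of 0.51 and an N9-C4 bond order of 1.23. C7-C4 has covered 59% of the way to its product bond order. The transition state is central, and the path runs in one stage.

Does the negative charge of the product begin to appear on C7? The optimised structures have C7 with a charge of 0.05 e at the reactant end of the path and C7 with a charge of -0.03 e at the transition state. The methylene end shows C4 with a charge of -0.12 e at the reactant end of the path and C4 with a charge of -0.10 e at the transition state.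

How high is the climb to this transition state? Energies are given in free energy (harmonic, 1 M) at PBE0-D3(BJ)/def2-TZVP//B3LYP-D3(BJ)/def2-SVP in the gas phase, unless something else is named, and a barrier is counted from the reactant at its lowest located minimum. The calculation arrives at a 28.1 kcal/mol barrier in free energy (harmonic, 1 M) above the reactant at its lowest located minimum at PBE0-D3(BJ)/def2-TZVP//B3LYP-D3(BJ)/def2-SVP in the gas phase.

What does a continuum medium do to that climb? Going from the gas phase to the SMD (solvation model based on density) continuum model of acetonitrile at B3LYP-D3(BJ)/def2-SVP, in electronic energy, lowers the barrier, counted from the reactant at its lowest located minimum, by 1.9 kcal/mol.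

Where does the step end? It closes with a reaction energy of 4.9 kcal/mol in free energy (harmonic, 1 M) between the separate, relaxed molecules of the two sides at PBE0-D3(BJ)/def2-TZVP//B3LYP-D3(BJ)/def2-SVP in the gas phase.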